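Let us start with what is drawn on the board, `C[Se@@:5](=[O:8])[C@H:9]1C(=O)CCC[CH2:7]1`. Selenium Se5 carries a methyl group and the oxygen O8, and it is bonded to the ring carbon C9. On one side of C9 sits the ketone carbonyl of the six-membered ring, on the other side C7, which bears H7. The products are `C[Se:5][OH:8]` and `O=C1[CH:9]=[CH:7]CCC1`. So H7-O8 forms, H7-C7 breaks, C9-Se5 breaks, Se5-O8 drops to a single bond, and C7-C9 rises to a double bond. At the transition state the reacting atoms close a ring of five atoms.

What would one say with the structures alone? The forecaster reasoned that the oxygen on selenium is basic and that the bond from carbon to selenium is weak and long. It thought that the neighbouring ketone should make that bond still more willing to break. The forecaster judged that the ring would let H7 and O8 come to the same side at a small torsional cost. For the energy of reaction, the forecaster argued that the strong new bond from oxygen to hydrogen and a double bond conjugated with the carbonyl should carry the step downhill.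

Now we need an energy, and a convention for it: what follows is electronic energy at ωB97M-V/def2-TZVP on geometries from B3LYP-D3(BJ)/def2-SVP in the gas phase wherever nothing else is named, with each barrier counted from the minimum at the reactant end of the path. For this saddle point we write down a barrier of 20.6 kcal/mol in electronic energy above the minimum at the reactant end of the path at ωB97M-V/def2-TZVP//B3LYP-D3(BJ)/def2-SVP in the gas phase. On the height of the climb, the blind forecast of 21.0 kcal/mol for the barrier in electronic energy above the minimum at the reactant end of the path at ωB97M-V/def2-TZVP//B3LYP-D3(BJ)/def2-SVP in the gas phase lies 0.4 kcal/mol over the calculated value and counts as a hit. Across the whole step we have a -11.2 kcal/mol reaction energy in electronic energy between the minima at the two ends of the path at ωB97M-V/def2-TZVP//B3LYP-D3(BJ)/def2-SVP in the gas phase. The blind forecast of -9.0 kcal/mol for the reaction energy in electronic energy between the minima at the two ends of the path at ωB97M-V/def2-TZVP//B3LYP-D3(BJ)/def2-SVP in the gas phase lies 2.2 kcal/mol over the calculated value.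

The same saddle point can be quoted in other kinds of energy, so we walk through them. Adding the zero-point term, going from electronic energy to electronic energy with zero-point energy at B3LYP-D3(BJ)/def2-SVP in the gas phase lowers the barrier, counted from the minimum at the reactant end of the path, by 3.2 kcal/mol. The next kind is a barrier of 17.1 kcal/mol in enthalpy above the minimum at the reactant end of the path at ωB97M-V/def2-TZVP//B3LYP-D3(BJ)/def2-SVP in the gas phase. Then comes a barrier of 17.8 kcal/mol in free energy (harmonic, 1 atm) above the minimum at the reactant end of the path at ωB97M-V/def2-TZVP//B3LYP-D3(BJ)/def2-SVP in the gas phase. In the treatment after Grimme, each vibration's entropy is placed between that of a harmonic oscillator and that of a free rotor, closer to the rotor the softer the vibration, while zero-point energy and enthalpy stay harmonic. With it we get a barrier of 17.5 kcal/mol in free energy (low modes after Grimme, 1 atm) above the minimum at the reactant end of the path at ωB97M-V/def2-TZVP//B3LYP-D3(BJ)/def2-SVP in the gas phase. Changing the standard state of the harmonic value leaves us with a barrier of 17.8 kcal/mol in free energy (harmonic, 1 M) above the minimum at the reactant end of the path at ωB97M-V/def2-TZVP//B3LYP-D3(BJ)/def2-SVP in the gas phase.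

Next we keep the geometries and change the level: the barrier in electronic energy above the minimum at the reactant end of the path in the gas phase, always with the saddle point and the minima on both sides as optimised at B3LYP-D3(BJ)/def2-SVP, comes to 12.1 kcal/mol at B3LYP-D3(BJ)/def2-SVP, 14.4 kcal/mol at B3LYP-D3(BJ)/def2-TZVP, 13.9 kcal/mol at PBE0-D3(BJ)/def2-SVP, 17.9 kcal/mol at ωB97X-D/def2-SVP and 20.6 kcal/mol at ωB97M-V/def2-TZVP. Against the geometry's own level, going from B3LYP-D3(BJ)/def2-SVP to ωB97X-D/def2-SVP//B3LYP-D3(BJ)/def2-SVP, in electronic energy in the gas phase, raises the barrier, counted from the minimum at the reactant end of the path, by 5.9 kcal/mol. Last, the medium: going from the gas phase to the SMD (solvation model based on density) continuum model of toluene at B3LYP-D3(BJ)/def2-SVP, in electronic energy, moves the barrier, counted from the minimum at the reactant end of the path, by 0.7 kcal/mol, which counts as about the same. For the other solvent model on our board, going from the gas phase to the SMD (solvation model based on density) continuum model of acetonitrile at B3LYP-D3(BJ)/def2-SVP, in electronic energy, raises the barrier, counted from the minimum at the reactant end of the path, by 1.9 kcal/mol.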